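Start with the groups, straight from the drawing: `C/[N+:9]([O-:6])=[CH:2]/c1ccccc1F.C[C:5]#[C:8]C=O>>C[N:9]1[O:6][C:5](C)=[C:8](C=O)[C@@H:2]1c1ccccc1F`. C2 carries one hydrogen and an aryl ring with fluorine on the carbon next to the point of attachment. N9 carries a methyl group and O6, with a formal plus charge on N9 and a formal minus charge on O6. On the alkyne, C5 bears a methyl group and C8 bears a formyl group.

The step drawn here, read from left to right, is a 1,3-dipolar cycloaddition of a nitrone to an alkyne.

C2-C8 and O6-C5 are the two new bonds, so a five-membered ring closes in the product, with N9 joined to O6 and C2. C2-N9 drops to a single bond. C8-C5 is a triple bond on the left and a double bond on the right. At the saddle point the reacting atoms form a ring of five atoms.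

Note for later: the saddle point and the minima on both sides were optimised at B3LYP-D3(BJ)/def2-SVP, and each other level here is a single point on those structures. How high is the barrier at the geometry's own level? How far does the number differ at the two other levels, and what does the reaction energy read at each?

For everything below, energies are given in electronic energy at B3LYP-D3(BJ)/def2-SVP in the gas phase and a barrier is counted from the separated molecules, unless something else is named. The calculation puts this step at a 6.4 kcal/mol barrier in electronic energy above the separated molecules at B3LYP-D3(BJ)/def2-SVP in the gas phase. For the overall step it has a -52.5 kcal/mol reaction energy in electronic energy between the separate, relaxed molecules of the two sides at B3LYP-D3(BJ)/def2-SVP in the gas phase.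

Basis set next, on the same structures: B3LYP-D3(BJ)/def2-TZVP. This single point yields an 11.0 kcal/mol barrier in electronic energy above the separated molecules at B3LYP-D3(BJ)/def2-TZVP//B3LYP-D3(BJ)/def2-SVP in the gas phase. Set against B3LYP-D3(BJ)/def2-SVP, B3LYP-D3(BJ)/def2-TZVP//B3LYP-D3(BJ)/def2-SVP raises the barrier, counted from the separated molecules, by 4.6 kcal/mol; both barriers are in electronic energy in the gas phase. The overall step stands at a -44.0 kcal/mol reaction energy in electronic energy between the separate, relaxed molecules of the two sides at B3LYP-D3(BJ)/def2-TZVP//B3LYP-D3(BJ)/def2-SVP in the gas phase.

Then another functional, back on the starting basis set: ωB97X-D/def2-SVP. Here the step carries an 8.6 kcal/mol barrier in electronic energy above the separated molecules at ωB97X-D/def2-SVP//B3LYP-D3(BJ)/def2-SVP in the gas phase. Set against B3LYP-D3(BJ)/def2-SVP, ωB97X-D/def2-SVP//B3LYP-D3(BJ)/def2-SVP raises the barrier, counted from the separated molecules, by 2.2 kcal/mol; both barriers are in electronic energy in the gas phase. The overall step comes to a -58.9 kcal/mol reaction energy in electronic energy between the separate, relaxed molecules of the two sides at ωB97X-D/def2-SVP//B3LYP-D3(BJ)/def2-SVP in the gas phase.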